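Note to self, starting at the reactant end, where each partner still has all its bonds as drawn. The whole step as drawn: `[CH:9]#[N+:5][CH2-:2].CC(C)(C)O[C:7](C)=[CH2:3]>>CC(C)(C)O[C@:7]1(C)[CH:9]=[N:5][CH2:2][CH2:3]1`. As drawn, from left to right, this step is a 1,3-dipolar cycloaddition of a nitrile ylide to an alkene.

Read the three-atom partner along its chain. C9 carries one hydrogen and is triple-bonded to N5, which bears the formal plus charge. N5 is joined by a single bond to C2, a methylene end that bears the formal minus charge. So the chain has two carbon ends, C9 and C2, with the nitrogen between them.

In the alkene, C7 and C3 are joined by a double bond. C3 is a methylene end with two hydrogens. C7 carries a methyl group and an oxygen, and that oxygen leads on to a tert-butyl group.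

Now the other side of the arrow. Two bonds form, C9-C7 and C2-C3, and each joins a carbon end of the chain to a carbon of the double bond. C7-C3 drops to a single bond. Going round the new connections gives C7, C9, N5, C2, C3 and back to C7, so a ring closes. The product is a five-membered ring with one nitrogen in it. C9 keeps its hydrogen and is double-bonded to N5. C7 has four single bonds: to the oxygen, the methyl carbon, C9 and C3. The formal charges of the three-atom partner are gone.

Energies and bond orders come in next. From here on, the setting, unless another is named: electronic energy, B3LYP-D3(BJ)/def2-SVP, the gas phase, with a barrier measured from the complex of the two partners. Also, by bond order is meant the Wiberg bond order in the IAO basis, by charge the IAO charge.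

How far apart are C9 and C7, and C2 and C3? 1% into the stretch of the path in which the bonds change, the electronic energy at B3LYP-D3(BJ)/def2-SVP in the gas phase stands at 10.3 kcal/mol above the complex of the two partners; C9-C7 is 2.74 Å long (bond order 0.05), C2-C3 is 2.72 Å long (0.05).

Where does the transition state lie? The transition state is reached at 32% of the stretch of the path in which the bonds change.

And how high is the barrier there? The calculation gives a 17.0 kcal/mol barrier in electronic energy above the complex of the two partners at B3LYP-D3(BJ)/def2-SVP in the gas phase. Beside it stands an 18.5 kcal/mol barrier in electronic energy above the complex of the two partners at ωB97M-V/def2-TZVP//B3LYP-D3(BJ)/def2-SVP in the gas phase.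

How far have the two forming bonds come at that transition state? At the transition state the two forming bonds stand, on average, at 27% of their change in bond order; under 40% counts as early and over 60% as late, so it is early; the per cent of the stretch measures something else, the place on the way. The path runs in one stage.

What do C9-C7 and C2-C3 look like on the far side of the barrier? 98% into the stretch of the path in which the bonds change, the electronic energy at B3LYP-D3(BJ)/def2-SVP in the gas phase stands at 42.5 kcal/mol below the complex of the two partners; C9-C7 is 1.74 Å long (bond order 0.86), C2-C3 is 1.65 Å long (0.97).

The path goes on beyond the point at 98% of that stretch: the energy there is still 13.4 kcal/mol above the minimum at the product end of the path. The step comes out with a -55.9 kcal/mol reaction energy in electronic energy between the minima at the two ends of the path at B3LYP-D3(BJ)/def2-SVP in the gas phase. This step's reaction energy is better taken from ωB97M-V/def2-TZVP, which on the same geometries gives -64.1 kcal/mol.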